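Two bonds have to be made in `C=C[C:4]#[N+:8][O-:1].CS(=O)(=O)[C:2]#[N:7]>>C=C[c:4]1[n:8][o:1][c:2](S(C)(=O)=O)[n:7]1`: C4-N7 and O1-C2. As drawn, no bond between two atoms is broken outright; C4-N8 in one molecule and N7-C2 in the other are triple bonds on the left and ring bonds on the right. The three-atom chain C4, N8, O1 carries a formal plus charge on N8, a formal minus charge on O1 and a vinyl group on C4. The other molecule carries a methylsulfonyl group on C2. The two ends of the chain, C4 and O1, meet N7 and C2 of the cyano group, so a ring closes: C4, N8, O1, C2 and N7 make up the five-membered ring of the product, in which both formal charges are gone. The step drawn here, read from left to right, is a 1,3-dipolar cycloaddition of a nitrile oxide to a cyano group.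

The saddle point between the two sides has the reacting atoms in a ring of five atoms. It was optimised, as were the minima on both sides, at B3LYP-D3(BJ)/def2-SVP in gas phase, and every other level in this discussion is a single point on those structures. How high is the barrier at the level of the geometry? What does each single point give for this one saddle point, and how far does each stand from the geometry's own level? And what becomes of the reaction energy? For what comes next, here the level is B3LYP-D3(BJ)/def2-SVP in the gas phase, energies are told in electronic energy and a barrier is measured from the separated molecules, save where something else is named.

The saddle point as optimised has a barrier that comes to 3.7 kcal/mol above the separated molecules, in electronic energy at B3LYP-D3(BJ)/def2-SVP in the gas phase. The single points begin with a barrier that comes to 7.2 kcal/mol above the separated molecules, in electronic energy at M06-2X/6-31G(d)//B3LYP-D3(BJ)/def2-SVP in the gas phase. The next one brings a barrier that comes to 8.3 kcal/mol above the separated molecules, in electronic energy at M06-2X/6-311+G(d,p)//B3LYP-D3(BJ)/def2-SVP in the gas phase. Then comes a barrier that comes to 10.8 kcal/mol above the separated molecules, in electronic energy at M06-2X/def2-TZVP//B3LYP-D3(BJ)/def2-SVP in the gas phase. The series closes with a barrier that comes to 11.5 kcal/mol above the separated molecules, in electronic energy at ωB97X-D/def2-TZVP//B3LYP-D3(BJ)/def2-SVP in the gas phase.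

Now the two ends of the step, the separate molecules on the left and the product on the right. The step as optimised carries a reaction energy of -58.8 kcal/mol between the separate, relaxed molecules of the two sides, in electronic energy at B3LYP-D3(BJ)/def2-SVP in the gas phase. In the same sequence of single points, the step carries a reaction energy of -66.7 kcal/mol between the separate, relaxed molecules of the two sides, in electronic energy at M06-2X/6-31G(d)//B3LYP-D3(BJ)/def2-SVP in the gas phase. Next stands a reaction energy of -61.6 kcal/mol between the separate, relaxed molecules of the two sides, in electronic energy at M06-2X/6-311+G(d,p)//B3LYP-D3(BJ)/def2-SVP in the gas phase. Then comes a reaction energy of -59.5 kcal/mol between the separate, relaxed molecules of the two sides, in electronic energy at M06-2X/def2-TZVP//B3LYP-D3(BJ)/def2-SVP in the gas phase. The sequence closes with a reaction energy of -59.8 kcal/mol between the separate, relaxed molecules of the two sides, in electronic energy at ωB97X-D/def2-TZVP//B3LYP-D3(BJ)/def2-SVP in the gas phase.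

Back to the saddle point: how far does each single point stand from the geometry's own level? Set against B3LYP-D3(BJ)/def2-SVP, M06-2X/6-31G(d)//B3LYP-D3(BJ)/def2-SVP raises the barrier, counted from the separated molecules, by 3.5 kcal/mol; both barriers are in electronic energy in the gas phase. Next in the sequence, set against B3LYP-D3(BJ)/def2-SVP, M06-2X/6-311+G(d,p)//B3LYP-D3(BJ)/def2-SVP raises the barrier, counted from the separated molecules, by 4.6 kcal/mol; both barriers are in electronic energy in the gas phase. Then, set against B3LYP-D3(BJ)/def2-SVP, M06-2X/def2-TZVP//B3LYP-D3(BJ)/def2-SVP raises the barrier, counted from the separated molecules, by 7.1 kcal/mol; both barriers are in electronic energy in the gas phase. And for the closing single point, set against B3LYP-D3(BJ)/def2-SVP, ωB97X-D/def2-TZVP//B3LYP-D3(BJ)/def2-SVP raises the barrier, counted from the separated molecules, by 7.8 kcal/mol; both barriers are in electronic energy in the gas phase.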